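A student asks: what does this step do to its atoms, and how far does its barrier depend on the kind of calculation behind it? Good question, and the drawing comes first, with the groups on the reacting atoms in plain view: `C[O:6][C:2]1(O)C[O:8][CH2:4]1>>C[O:6][CH2:4][C:2]1(O)C[O:8]1`. Two carbon-oxygen bonds form and two carbon-oxygen bonds break: this step and the other members of its class, steps that start from one molecule, taken from two public data sets and computed anew, share this pattern of bonds. Membership goes by the changing bonds and by which of them share an atom, not by what else the molecule bears; the largest member has 9 non-hydrogen atoms.

Now to the atoms themselves. The reactant is an oxetane, a four-membered ring of C2, an unlabelled methylene carbon, O8 and C4. C2 carries no hydrogen: it bears a hydroxyl group and a methoxy group, whose oxygen is O6, and it is bonded to C4 and to the unlabelled methylene carbon. C4 is a methylene carbon that joins C2 to the ring oxygen O8. At C2, the bond C2-O6 breaks and the new bond C2-O8 forms. At C4, the bond C4-O8 breaks and the new bond C4-O6 forms. The reacting atoms C2, O6, C4 and O8 make up a ring of four atoms at the saddle point. The product is an epoxide, with a new three-membered ring of C2, O8 and the unlabelled methylene carbon. C2 now bears the hydroxyl group and a methoxymethyl side chain, in which C4 carries O6.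

Both barriers are electronic energies in the gas phase, counted from the minimum at the reactant end of the path, on geometries from B3LYP-D3(BJ)/def2-SVP. The barrier of this step: 87.8 kcal/mol at M06-2X/def2-TZVP; 82.3 kcal/mol at ωB97M-V/def2-TZVP; the move, -5.5 kcal/mol. The 127 steps of its class computed alike show -5.4 kcal/mol in the median for that change, eight of ten between -6.3 kcal/mol and -3.8 kcal/mol: this step lies inside that span. An estimate for a next step of the class computed alike: its barrier at M06-2X/def2-TZVP and the class's median on top, 1.6 kcal/mol either way, for the barrier at ωB97M-V/def2-TZVP; eight of ten or more of the counted steps bear that out. This step's own barriers, 87.8 kcal/mol at M06-2X/def2-TZVP and 82.3 kcal/mol at ωB97M-V/def2-TZVP, differ by 5.5 kcal/mol; the sum with the median, 82.4 kcal/mol, is 0.1 kcal/mol off, within the allowance. This step belongs to the 127 steps counted.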